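Groups first, read off the drawing: `C[C:5](/[CH:2]=[N:7]/c1ccoc1)=[N+:3]=[N-:4]>>C[c:5]1[cH:2][n:7](-c2ccoc2)[n:4][n:3]1`. C5 carries the methyl group and the diazo group, with N3 bonded to C5 and N4 bonded to N3. C2 bears one hydrogen, is bonded to C5 and is double-bonded to the imine nitrogen N7. N7 carries the furan ring. N7-N4 is the new bond, and it closes a ring through N3, C5 and C2. The product has the methyl group and the furan ring as substituents on a five-membered ring. The step drawn here, read from left to right, is a ring closure of an alpha-diazoimine to a 1,2,3-triazole.

Open points for later: how high is the barrier to making N7-N4, how much energy separates the two ends of the path, and how far do those numbers differ from level to level?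

The saddle point and the minima on both sides were optimised at B3LYP-D3(BJ)/def2-SVP, and every other level here is a single point on those geometries. What follows is electronic energy at B3LYP-D3(BJ)/def2-SVP in the gas phase, with each barrier counted from the minimum at the reactant end of the path, wherever nothing else is named. The calculation finds a 7.2 kcal/mol barrier at B3LYP-D3(BJ)/def2-SVP in the gas phase, in electronic energy, above the minimum at the reactant end of the path. The step comes with a reaction energy of -19.5 kcal/mol at B3LYP-D3(BJ)/def2-SVP in the gas phase, in electronic energy, between the minima at the two ends of the path.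

Now the other levels, one change at a time. First, B3LYP/def2-SVP, on the basis set of the optimisation. This single point yields a 7.8 kcal/mol barrier at B3LYP/def2-SVP//B3LYP-D3(BJ)/def2-SVP in the gas phase, in electronic energy, above the minimum at the reactant end of the path. Alongside it stands a reaction energy of -18.7 kcal/mol at B3LYP/def2-SVP//B3LYP-D3(BJ)/def2-SVP in the gas phase, in electronic energy, between the minima at the two ends of the path. From B3LYP-D3(BJ)/def2-SVP to B3LYP/def2-SVP//B3LYP-D3(BJ)/def2-SVP the barrier, counted from the minimum at the reactant end of the path, moves by 0.6 kcal/mol: the two values count as about the same; both barriers are in electronic energy in the gas phase.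

Then the basis set changes and the functional stays: B3LYP-D3(BJ)/6-31G(d). Here the calculation has a 6.9 kcal/mol barrier at B3LYP-D3(BJ)/6-31G(d)//B3LYP-D3(BJ)/def2-SVP in the gas phase, in electronic energy, above the minimum at the reactant end of the path. The step carries a reaction energy of -20.0 kcal/mol at B3LYP-D3(BJ)/6-31G(d)//B3LYP-D3(BJ)/def2-SVP in the gas phase, in electronic energy, between the minima at the two ends of the path. From B3LYP-D3(BJ)/def2-SVP to B3LYP-D3(BJ)/6-31G(d)//B3LYP-D3(BJ)/def2-SVP the barrier, counted from the minimum at the reactant end of the path, moves by 0.3 kcal/mol: the two values count as about the same; both barriers are in electronic energy in the gas phase.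

Staying on that basis set, swap the functional: M06-2X/6-31G(d). This single point yields a 10.3 kcal/mol barrier at M06-2X/6-31G(d)//B3LYP-D3(BJ)/def2-SVP in the gas phase, in electronic energy, above the minimum at the reactant end of the path. Alongside it stands a reaction energy of -24.7 kcal/mol at M06-2X/6-31G(d)//B3LYP-D3(BJ)/def2-SVP in the gas phase, in electronic energy, between the minima at the two ends of the path. From B3LYP-D3(BJ)/def2-SVP to M06-2X/6-31G(d)//B3LYP-D3(BJ)/def2-SVP the barrier, counted from the minimum at the reactant end of the path, rises by 3.1 kcal/mol; both barriers are in electronic energy in the gas phase.

Keeping that functional, the basis set changes again. Computed here is an 11.9 kcal/mol barrier at M06-2X/def2-TZVP//B3LYP-D3(BJ)/def2-SVP in the gas phase, in electronic energy, above the minimum at the reactant end of the path. The step comes with a reaction energy of -22.3 kcal/mol at M06-2X/def2-TZVP//B3LYP-D3(BJ)/def2-SVP in the gas phase, in electronic energy, between the minima at the two ends of the path. From B3LYP-D3(BJ)/def2-SVP to M06-2X/def2-TZVP//B3LYP-D3(BJ)/def2-SVP the barrier, counted from the minimum at the reactant end of the path, rises by 4.7 kcal/mol; both barriers are in electronic energy in the gas phase.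

Last stop, a further functional on that basis set. This single point yields a 9.9 kcal/mol barrier at ωB97X-D/def2-TZVP//B3LYP-D3(BJ)/def2-SVP in the gas phase, in electronic energy, above the minimum at the reactant end of the path. The step carries a reaction energy of -23.7 kcal/mol at ωB97X-D/def2-TZVP//B3LYP-D3(BJ)/def2-SVP in the gas phase, in electronic energy, between the minima at the two ends of the path. From B3LYP-D3(BJ)/def2-SVP to ωB97X-D/def2-TZVP//B3LYP-D3(BJ)/def2-SVP the barrier, counted from the minimum at the reactant end of the path, rises by 2.7 kcal/mol; both barriers are in electronic energy in the gas phase.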